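Which end of the three-nitrogen chain of `CC(C)[N:4]=[N+:8]=[N-:6]` comes to sit on the carbon that carries the nitro group of `[CH2:9]=[C:5](C)[N+](=O)[O-]`?

Start with the two molecules. The chain runs from N4, which carries the isopropyl group, through N8 to the terminal N6, with a formal positive charge on N8 and a formal negative charge on N6. The other molecule has one carbon-carbon double bond, C5-C9. C5 carries a methyl group and the nitro group, and C9 is a methylene end with two hydrogens. Each molecule offers two ends, so the ends can pair up in two ways.

One way is the substituted carbon at substituted nitrogen path: `CC(C)[N:4]=[N+:8]=[N-:6].C[C:5]([N+](=O)[O-])=[CH2:9]>>CC(C)[N:4]1[N:8]=[N:6][CH2:9][C@:5]1(C)[N+](=O)[O-]`. Here N4-C5 and N6-C9 form. The drawn product is a five-membered ring of N4, N8, N6, C9 and C5, in which C5 is bonded to N4 and C9.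

The other way is the substituted carbon at terminal nitrogen path: `CC(C)[N:4]=[N+:8]=[N-:6].C[C:5]([N+](=O)[O-])=[CH2:9]>>CC(C)[N:4]1[N:8]=[N:6][C@@:5](C)([N+](=O)[O-])[CH2:9]1`. Here N4-C9 and N6-C5 form. The drawn product is again a five-membered ring, now with C5 bonded to N6 and C9, and with N4 bonded to N8 and C9.

What do the two paths share? On both, C5-C9 drops to a single bond and N4-N8 drops to a single bond, and the formal charges on N8 and N6 are gone in the drawn rings. The nitro, methyl and isopropyl groups stay attached as they are. The fork lies in the pairing of carbons and nitrogens alone.

Two questions are open. How far has each new bond come at each transition state? And how high is each barrier?

Take the substituted carbon at substituted nitrogen path. At its transition state the reacting atoms form a ring of five atoms. As for the measure of progress, by bond order is meant the Wiberg bond order in the IAO basis, at B3LYP-D3(BJ)/def2-SVP. At this saddle point, N4-C5 stands at 31% of its change in bond order at the transition state of the substituted carbon at substituted nitrogen path, and N6-C9 stands at 44% of its change in bond order.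

Now the substituted carbon at terminal nitrogen path, whose transition state also holds a ring of five reacting atoms. In the calculation, N4-C9 stands at 43% of its change in bond order at the transition state of the substituted carbon at terminal nitrogen path, and N6-C5 stands at 29% of its change in bond order.

Where do these two saddle points stand on the way from the separated molecules to the rings? The transition state is early in both paths. And how do the two paths compare in the progress of their forming bonds? The two paths are about the same in the mean share of their change in bond order that the two forming bonds have made and the synchronicity, all at the transition state. What differs is the partner of each carbon: C5 meets N4 on one path and N6 on the other, and C9 meets N6 on one path and N4 on the other.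

Now the heights. Barriers are counted from the separated molecules; unless something else is named they are given in electronic energy, in the gas phase, at ωB97M-V/def2-TZVP//B3LYP-D3(BJ)/def2-SVP. Taking the two saddle points in turn, from the substituted carbon at terminal nitrogen path to the substituted carbon at substituted nitrogen path the barrier in electronic energy above the separated molecules at ωB97M-V/def2-TZVP//B3LYP-D3(BJ)/def2-SVP in the gas phase goes up by 1.7 kcal/mol, from 14.7 kcal/mol to 16.4 kcal/mol. The substituted carbon at terminal nitrogen path is favoured over the substituted carbon at substituted nitrogen path, of the paths computed.

What about the far end of each path, the two rings themselves? They hold the same atoms, joined differently. In the calculation, the reaction energy in electronic energy between the separate, relaxed molecules of the two sides at ωB97M-V/def2-TZVP//B3LYP-D3(BJ)/def2-SVP in the gas phase on the substituted carbon at terminal nitrogen path, -30.3 kcal/mol, is higher than that on the substituted carbon at substituted nitrogen path, -31.9 kcal/mol.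

Last, what do the two barriers come to at the level on which the geometries were optimised? The barrier in electronic energy above the separated molecules at B3LYP-D3(BJ)/def2-SVP in the gas phase on the substituted carbon at terminal nitrogen path, 8.8 kcal/mol, and that on the substituted carbon at substituted nitrogen path, 9.3 kcal/mol, are about the same.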